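On the left of `O=[C:8]=[CH:9]Cl.COC(C)=[C:2]=[O:1]>>CO/C(C)=[C:2]1\[C@H:9](Cl)[C:8](=O)[O:1]1`, a chlorine and a hydrogen sit on C9 of the chloroketene, and C9 is double-bonded to C8, the central ketene carbon, which also carries a doubly bonded oxygen. In the other ketene, the central carbon C2 is double-bonded to its oxygen O1, and on its far side to an unlabelled carbon bearing a methoxy group and a methyl group. C2 itself carries no hydrogen, and neither does C8.

The step drawn here, read from left to right, is a [2+2] cycloaddition of two ketenes to a 4-alkylidene beta-lactone (the diketene type).

Each partner brings two atoms to the new bonds: C8 and C9 from the chloroketene, C2 and O1 from the methoxy-methyl ketene. Two bonds form. C9-C2 is a new carbon-carbon bond, and it joins the chlorine-bearing carbon to the central carbon of the methoxy-methyl ketene. C8-O1 is a new carbon-oxygen bond, and it joins the central carbon of the chloroketene to the oxygen of its partner. The double bond C9-C8 drops to a single bond, and the double bond C2-O1 drops to a single bond. Two double bonds of the ketenes stay as drawn: the one from C8 to its outer oxygen, and the one from C2 to the carbon with the methoxy and methyl groups.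

New in the product is a four-membered ring of C2, C9, C8 and O1. C8 is now a ring carbonyl carbon, C2 bears an alkylidene double bond outside the ring, and C9 is a stereocentre bearing chlorine and hydrogen.

Geometries from B3LYP-D3(BJ)/def2-SVP; on them electronic energies in the gas phase, barriers from the separated molecules. 14.3 kcal/mol at M06-2X/def2-TZVP, 13.5 kcal/mol at ωB97M-V/def2-TZVP: this step's barrier moves by -0.8 kcal/mol between the two. That move has a median of -0.9 kcal/mol in its class (266 steps computed alike) and runs from -1.8 kcal/mol to -0.3 kcal/mol in eight of ten: this step lies inside that span. Add the class's median to a barrier at M06-2X/def2-TZVP: in eight of ten or more of these steps the sum lay within 0.9 kcal/mol of the barrier at ωB97M-V/def2-TZVP; on a next step of the class allow for as much. For this step the sum is 13.4 kcal/mol and the barrier at ωB97M-V/def2-TZVP 13.5 kcal/mol: 0.1 kcal/mol apart, within the allowance.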